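`C/[C:9](=[N:5]\c1ccco1)[O:6][c:1]1ccccc1`

Which bonds have to be made and broken among C1, N5, O6 and C9 in `C/[C:9](=[N:5]\c1ccco1)[O:6][c:1]1ccccc1>>C[C:9]([N:5](c1ccco1)[c:1]1ccccc1)=[O:6]`?

The step drawn here, read from left to right, is a Chapman rearrangement.

One bond forms and one breaks: C1-N5 is the new bond, and C1-O6 is lost. Two further bonds change their order. O6-C9 rises to a double bond, and C9-N5 drops to a single bond.

What is the reactant? It is an imidate. C9 carries a methyl group, a double bond to N5 and a single bond to O6. O6 links C9 to C1, which is a carbon of a six-membered phenyl ring with no other substituent. N5 carries no hydrogen: besides its double bond to C9, it has one single bond, to a furan ring. That five-membered ring is attached through the carbon next to its ring oxygen.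

How do the reacting atoms lie in the drawn reactant? They form a chain of four atoms: C1 is bonded to O6, O6 to C9, and C9 to N5. C1 and N5 are the two ends of this chain, and the new bond joins those ends.

What stays as it is? The methyl group remains on C9 and the furan ring remains on N5. C1 keeps its two neighbours in the phenyl ring, and no other bond of that ring is on the list of changes. The ring oxygen of the furan is a different atom from O6, and none of its bonds changes.

What is new in the product? It is a tertiary amide. C9 bears a carbonyl oxygen, O6, which has no other partner. N5 bears three single bonds, to C9, to the furan ring and to C1, so the phenyl ring now stands on nitrogen.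

B3LYP-D3(BJ)/def2-SVP for energies, geometries and harmonic frequencies alike, an ideal gas at 298.15 K and 1 atm; in this class one molecule passes through the saddle point, and barriers count from the reactant at its lowest located minimum. A Gibbs free energy of activation adds to the electronic barrier the changes in zero-point energy, thermal enthalpy and, times minus the temperature, entropy. The barrier goes from 44.5 kcal/mol in electronic energy to 42.6 kcal/mol in free energy: by -1.9 kcal/mol. One molecule keeps its translation and nearly all its rotation: the entropy term alone comes to -0.1 kcal/mol. Over 127 counted reactions of the class: a median of -1.0 kcal/mol, -1.7 kcal/mol to -0.5 kcal/mol for four in five; here it lies under that range. Among these reactions a correction of -1.0 kcal/mol brought the electronic barrier to the one in free energy, within a margin of 0.7 kcal/mol, in at least four cases in five. Here: 44.5 kcal/mol less 1.0 kcal/mol leaves 43.5 kcal/mol, against 42.6 kcal/mol computed: 0.9 kcal/mol apart, outside the margin.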